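`C1OC[C@H:7]([CH3:2])[O:4]1`

Let us begin with the bonds. Three atoms do the work: the methyl carbon C2, the ring carbon C7 and the hydrogen H7 that C7 carries. C2-H7 forms, C7-H7 breaks, and C2-C7 breaks. We write the whole step as `C1OC[C@H:7]([CH3:2])[O:4]1>>C1OC[C-:7]=[O+:4]1.[CH4:2]`.

What do the drawings tell us? The reactant `[CH3:2][C@H:7]1COC[O:4]1` is a five-membered ring with two oxygen atoms, and C7 holds both the methyl group and H7. The methyl group leaves with that hydrogen, so one product is methane, `[CH4:2]`. The ring that stays behind is `[C-:7]1=[O+:4]COC1`. In it C7 has only two neighbours and is drawn with a negative formal charge, O4 next to it is drawn with a positive one, and C7-O4 rises to a double bond. At the saddle point the reacting atoms C2, H7 and C7 form a ring of three atoms.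

Both leaving groups come off the same carbon, and nothing new is attached to it. How high is the barrier for that, and where does the product pair lie against the reactant? Here we need a convention for the energies: unless something else is named, an energy here is an electronic energy at B3LYP-D3(BJ)/def2-SVP in the gas phase, and a barrier is counted from the minimum at the reactant end of the path. The saddle point and the minima on both sides of it are optimised at that level, and every other level we look at is a single point on those geometries.

At the geometry's own level the calculation gives a barrier of 81.9 kcal/mol in electronic energy above the minimum at the reactant end of the path at B3LYP-D3(BJ)/def2-SVP in the gas phase. For the two ends of the path it gives a reaction energy of 57.5 kcal/mol in electronic energy between the minima at the two ends of the path at B3LYP-D3(BJ)/def2-SVP in the gas phase.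

How much do these numbers move when the level changes? We take the same functional and basis set with the dispersion term removed, and going from B3LYP-D3(BJ)/def2-SVP to B3LYP/def2-SVP//B3LYP-D3(BJ)/def2-SVP, in electronic energy in the gas phase, moves the barrier, counted from the minimum at the reactant end of the path, by 0.3 kcal/mol, which counts as about the same. The reaction energy then comes out as a reaction energy of 56.6 kcal/mol in electronic energy between the minima at the two ends of the path at B3LYP/def2-SVP//B3LYP-D3(BJ)/def2-SVP in the gas phase.

Next we change both functional and basis set, and going from B3LYP-D3(BJ)/def2-SVP to M06-2X/def2-TZVP//B3LYP-D3(BJ)/def2-SVP, in electronic energy in the gas phase, raises the barrier, counted from the minimum at the reactant end of the path, by 5.2 kcal/mol. Between the end points the calculation now gives a reaction energy of 58.0 kcal/mol in electronic energy between the minima at the two ends of the path at M06-2X/def2-TZVP//B3LYP-D3(BJ)/def2-SVP in the gas phase.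

One further functional remains, in that same basis set, and going from B3LYP-D3(BJ)/def2-SVP to ωB97M-V/def2-TZVP//B3LYP-D3(BJ)/def2-SVP, in electronic energy in the gas phase, raises the barrier, counted from the minimum at the reactant end of the path, by 4.4 kcal/mol. For the end points we get a reaction energy of 55.8 kcal/mol in electronic energy between the minima at the two ends of the path at ωB97M-V/def2-TZVP//B3LYP-D3(BJ)/def2-SVP in the gas phase.

We put the four barriers side by side on the board: on the geometries optimised at B3LYP-D3(BJ)/def2-SVP, the saddle point's and those of the minima on both sides, the barrier in electronic energy above the minimum at the reactant end of the path in the gas phase comes to 82.2 kcal/mol at B3LYP/def2-SVP, 87.1 kcal/mol at M06-2X/def2-TZVP, 86.3 kcal/mol at ωB97M-V/def2-TZVP and 81.9 kcal/mol at B3LYP-D3(BJ)/def2-SVP.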